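Which groups sit on or next to the reacting atoms of this step? The reaction as drawn is `CC(=O)OC[C:1]#[N+:3][N-:9][C:5](c1ccccc1)=[O:6]>>CC(=O)OC[c:1]1[n:3][n:9][c:5](-c2ccccc2)[o:6]1`.

The step drawn here, read from left to right, is a ring closure of an N-acyl nitrile imine to a 1,3,4-oxadiazole.

What does the reactant carry at each end of its reacting chain? That chain has five atoms, in the sequence C1, N3, N9, C5, O6. At one end, C1 bears a methylene group, and this methylene is bonded to the oxygen of an acetate ester. At the other end stands O6, a carbonyl oxygen whose one neighbour is C5. Besides O6, C5 bears a phenyl ring and N9.

How are the bonds and charges of that chain drawn? C1 and N3 share a triple bond, N3 and N9 a single bond, N9 and C5 a single bond, and C5 and O6 a double bond. N3 carries a formal positive charge and N9 a formal negative charge, and the molecule as a whole is neutral.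

Which bonds change? The two ends of the chain join: the new bond is C1-O6. C1-N3 drops to a double bond. N9-C5 rises to a double bond. C5-O6 drops to a single bond. No bond breaks, and the nitrogen-nitrogen bond is drawn single on both sides.

What is new in the product? It holds a five-membered ring of two carbons, two nitrogens and one oxygen, and it carries no formal charges. C1 now bears O6 as a ring neighbour, next to its methylene group.

Electronic energies in the gas phase, barriers from the reactant at its lowest located minimum; both levels on geometries from B3LYP-D3(BJ)/def2-SVP. The barrier of this step: 7.5 kcal/mol at B3LYP/def2-SVP; 6.6 kcal/mol at B3LYP-D3(BJ)/def2-SVP; the move, -0.9 kcal/mol. For that change the class's median is -1.2 kcal/mol over 44 steps computed alike; eight of ten lie between -1.3 kcal/mol and -0.9 kcal/mol; this step lies at the upper edge of that span. For a next step of this class computed alike: add the class's median to the barrier at B3LYP/def2-SVP and allow for 0.3 kcal/mol: so near the sum came to the barrier at B3LYP-D3(BJ)/def2-SVP in eight of ten or more of these steps. Held against this step: the sum, 6.3 kcal/mol, lies 0.3 kcal/mol from the barrier at B3LYP-D3(BJ)/def2-SVP, 6.6 kcal/mol: inside the allowance.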